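`CS[C:1]1=[CH:6][C@@:4]2(F)[C:8](=O)[O:5][C@@H:10]1[CH:7]=[CH:3]2`

Which groups sit at the reacting atoms? Fluorine stands on C4, a bridgehead carbon that also carries the carbonyl carbon C8. The other bridgehead, C10, carries the ester oxygen O5 and one hydrogen. The methylthio group stands on C1, the ring neighbour of C10. The reaction as drawn is `CS[C:1]1=[CH:6][C@@:4]2(F)[C:8](=O)[O:5][C@@H:10]1[CH:7]=[CH:3]2>>O=[C:8]=[O:5].CS[c:1]1[cH:10][cH:7][cH:3][c:4](F)[cH:6]1`.

As drawn, from left to right, this step is a retro-Diels-Alder loss of carbon dioxide from the bicyclic adduct of a 2-pyrone and an alkyne.

Which bonds go? C4-C8 and C10-O5 tie the ester bridge to the two bridgeheads, and both break. The bridge leaves as carbon dioxide. The six carbons C1, C6, C4, C3, C7 and C10 remain as a benzene ring.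

What should the step release? The forecaster reasoned that the products would gain the stabilisation of the arene ring. It reasoned that the strong double bonds of carbon dioxide would add to that gain. It thought that loss of the bicycle would release further energy.

How high should the climb be? The forecaster reasoned that two sigma bonds would have to stretch before the ring gained much stabilisation. It thought that the fluorine on C4 would make C4-C8 easier to loosen. It expected the methylthio group on C1 to stabilise the saddle point.

What does the calculation say about the climb? The level is ωB97M-V/def2-TZVP//B3LYP-D3(BJ)/def2-SVP in the gas phase and the energies are given in electronic energy, unless something else is named; a barrier is counted from the reactant at its lowest located minimum. The calculation finds a barrier in electronic energy above the reactant at its lowest located minimum at ωB97M-V/def2-TZVP//B3LYP-D3(BJ)/def2-SVP in the gas phase that comes to 20.8 kcal/mol. The blind forecast of 27.0 kcal/mol for the barrier in electronic energy above the reactant at its lowest located minimum at ωB97M-V/def2-TZVP//B3LYP-D3(BJ)/def2-SVP in the gas phase was 6.2 kcal/mol too high.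

What happens to that number as the kind of energy changes? Zero-point energy comes in first, with a barrier in electronic energy with zero-point energy above the reactant at its lowest located minimum at ωB97M-V/def2-TZVP//B3LYP-D3(BJ)/def2-SVP in the gas phase that comes to 19.1 kcal/mol. The enthalpy of activation is the difference in enthalpy between saddle point and reactant: electronic energy plus zero-point energy, thermal energy and the pressure-volume term. This step has a barrier in enthalpy above the reactant at its lowest located minimum at ωB97M-V/def2-TZVP//B3LYP-D3(BJ)/def2-SVP in the gas phase that comes to 19.2 kcal/mol. Free energy then brings a barrier in free energy (harmonic, 1 atm) above the reactant at its lowest located minimum at ωB97M-V/def2-TZVP//B3LYP-D3(BJ)/def2-SVP in the gas phase that comes to 18.9 kcal/mol. Which way does the correction go at the geometry level? Going from electronic energy to free energy (harmonic, 1 atm) at B3LYP-D3(BJ)/def2-SVP in the gas phase lowers the barrier, counted from the reactant at its lowest located minimum, by 1.9 kcal/mol. The treatment of the low modes comes next, with a barrier in free energy (low modes after Grimme, 1 atm) above the reactant at its lowest located minimum at ωB97M-V/def2-TZVP//B3LYP-D3(BJ)/def2-SVP in the gas phase that comes to 19.0 kcal/mol. The standard state is the remaining choice, and it brings a barrier in free energy (harmonic, 1 M) above the reactant at its lowest located minimum at ωB97M-V/def2-TZVP//B3LYP-D3(BJ)/def2-SVP in the gas phase that comes to 18.9 kcal/mol. Its counterpart with the other treatment of the low modes is a barrier in free energy (low modes after Grimme, 1 M) above the reactant at its lowest located minimum at ωB97M-V/def2-TZVP//B3LYP-D3(BJ)/def2-SVP in the gas phase that comes to 19.0 kcal/mol.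

From where is the climb counted? Each barrier so far starts from the reactant at its lowest located minimum. The minimum at the reactant end of the path is a starting point of its own, and from it the calculation reports a barrier in electronic energy above the minimum at the reactant end of the path at ωB97M-V/def2-TZVP//B3LYP-D3(BJ)/def2-SVP in the gas phase that comes to 20.8 kcal/mol.

Where does the step lead? The step shows a reaction energy of -49.5 kcal/mol in electronic energy between the minima at the two ends of the path at ωB97M-V/def2-TZVP//B3LYP-D3(BJ)/def2-SVP in the gas phase. The path also carries a reaction energy of -55.8 kcal/mol in electronic energy between the minima at the two ends of the path at B3LYP-D3(BJ)/def2-SVP in the gas phase. The two sides have a reaction energy of -45.5 kcal/mol in electronic energy between the separate, relaxed molecules of the two sides at ωB97M-V/def2-TZVP//B3LYP-D3(BJ)/def2-SVP in the gas phase. The blind forecast of -46.0 kcal/mol for the reaction energy in electronic energy between the separate, relaxed molecules of the two sides at ωB97M-V/def2-TZVP//B3LYP-D3(BJ)/def2-SVP in the gas phase was 0.5 kcal/mol too low, which counts as a hit.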